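`C[S@@:4]([CH2:1][CH:6]=[CH2:2])=[N:5]S(=O)(=O)c1cc(F)cc(F)c1`

How far does the barrier of this step differ from one level of theory to the next?

Let us start with the structures. S4 carries three things: a methyl group, the allyl chain through its methylene carbon C1, and N5, to which it is drawn with a double bond. The chain runs from C1 through C6 and ends in the methylene carbon C2, with a double bond between C6 and C2. N5 bears a sulfonyl group, and the sulfur of that group holds a phenyl ring with two fluorine atoms. So the atoms to watch are C2, at the open end of the chain, and N5, right beside S4.

The step as drawn is `C[S@@:4]([CH2:1][CH:6]=[CH2:2])=[N:5]S(=O)(=O)c1cc(F)cc(F)c1>>C[S:4][N:5](S(=O)(=O)c1cc(F)cc(F)c1)[CH2:2][CH:6]=[CH2:1]`. Reading across the arrow, C2-N5 forms and C1-S4 breaks. Inside the chain, C6-C1 rises to a double bond and C2-C6 drops to a single bond; outside it, S4-N5 also drops to a single bond. In the product, S4 still has its methyl group and stays on N5, which now holds both the sulfonyl group and the chain. The step drawn here, read from left to right, is a [2,3] rearrangement of an allyl sulfilimine to an N-allyl sulfenamide.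

The saddle point and the minima on both sides were optimised at B3LYP-D3(BJ)/def2-SVP, and every other level here is a single point on those structures. Two questions are open. How high is the barrier? And how far does the number differ at each of the other levels? The setting, unless another is named: electronic energy, B3LYP-D3(BJ)/def2-SVP, the gas phase, with a barrier measured from the reactant at its lowest located minimum.

Take the shifts before the values. The dispersion term comes first: at B3LYP-D3(BJ)/def2-SVP, in electronic energy, the D3(BJ) dispersion term lowers the barrier, counted from the reactant at its lowest located minimum, by 2.8 kcal/mol. Now one basis set is exchanged for another: set against B3LYP-D3(BJ)/def2-SVP, B3LYP-D3(BJ)/6-31G(d)//B3LYP-D3(BJ)/def2-SVP moves the barrier, counted from the reactant at its lowest located minimum, by 0.4 kcal/mol: the two values count as about the same; both barriers are in electronic energy in the gas phase. The remaining level has another functional and another basis set: set against B3LYP-D3(BJ)/def2-SVP, ωB97X-D/def2-TZVP//B3LYP-D3(BJ)/def2-SVP raises the barrier, counted from the reactant at its lowest located minimum, by 11.7 kcal/mol; both barriers are in electronic energy in the gas phase.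

Now the values themselves, in the same order. The structures as optimised carry a barrier of 9.9 kcal/mol at B3LYP-D3(BJ)/def2-SVP in the gas phase, in electronic energy, above the reactant at its lowest located minimum. Next comes a barrier of 12.7 kcal/mol at B3LYP/def2-SVP//B3LYP-D3(BJ)/def2-SVP in the gas phase, in electronic energy, above the reactant at its lowest located minimum. The exchange of basis set brings a barrier of 10.3 kcal/mol at B3LYP-D3(BJ)/6-31G(d)//B3LYP-D3(BJ)/def2-SVP in the gas phase, in electronic energy, above the reactant at its lowest located minimum. The order closes with a barrier of 21.6 kcal/mol at ωB97X-D/def2-TZVP//B3LYP-D3(BJ)/def2-SVP in the gas phase, in electronic energy, above the reactant at its lowest located minimum.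

The two minima can be set against each other in the same way, reactant to product. The geometry's own level gives a -27.7 kcal/mol reaction energy at B3LYP-D3(BJ)/def2-SVP in the gas phase, in electronic energy, between the reactant and the product, each at its lowest located minimum. Next comes a -26.9 kcal/mol reaction energy at B3LYP/def2-SVP//B3LYP-D3(BJ)/def2-SVP in the gas phase, in electronic energy, between the reactant and the product, each at its lowest located minimum. After that stands a -25.5 kcal/mol reaction energy at B3LYP-D3(BJ)/6-31G(d)//B3LYP-D3(BJ)/def2-SVP in the gas phase, in electronic energy, between the reactant and the product, each at its lowest located minimum. The order closes with a -18.6 kcal/mol reaction energy at ωB97X-D/def2-TZVP//B3LYP-D3(BJ)/def2-SVP in the gas phase, in electronic energy, between the reactant and the product, each at its lowest located minimum.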